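`Clc1cccc([N+:3](=[CH2:10])[CH-:9]/[CH:1]=[CH:4]\[CH3:5])c1`

How far has H5 travelled between its two carbons when this step reaches its transition state? I start from the drawing: `Clc1cccc([N+:3](=[CH2:10])[CH-:9]/[CH:1]=[CH:4]\[CH3:5])c1>>Clc1cccc([N:3]([CH3:10])/[CH:9]=[CH:1]\[CH:4]=[CH2:5])c1`. As drawn, from left to right, this step is a [1,6] shift of hydrogen from a methyl group, cis to the dipole on the far carbon of the vinyl group, to the methylene end of a vinyl azomethine ylide, giving an N-methyl-1-aminodiene.

I read off the atoms. C5 is the methyl carbon, and it holds H5. C10 is the methylene carbon on N3. N3 carries the positive formal charge and C9 the negative one. N3 also bears a benzene ring with chlorine in the meta position. I settle what must change. H5-C10 forms. H5-C5 breaks. The chain between those two carbons has to rearrange as well. C5-C4 rises to a double bond. C4-C1 drops to a single bond. C1-C9 rises to a double bond. N3-C10 drops to a single bond.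

So I have two questions. Where does the hydrogen stand at the saddle point? What does it carry there? I take the geometry now. The optimised structure has H5-C10 at 1.57 Å and H5-C5 at 1.24 Å at the transition state.

Distance alone leaves me short of progress, so I need a scale. The bond orders are of Wiberg's kind, in the IAO basis and the charges are IAO charges. H5-C5 has covered 29% of the way to its product bond order at the transition state, and H5-C10 has covered 27% of the way to its product bond order. I compare the pair directly: H5-C5 and H5-C10 are about equally far along at the transition state. The calculation also finds a synchronicity of 0.97 at the transition state.

And the chain? It shows a bond order of 1.26 for C5-C4 at the transition state, a bond order of 1.50 for C4-C1 and a bond order of 1.40 for C1-C9.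

Where on the path does this point lie? The transition state is early, and along the path the bonds change in one stage.

Now the charge on the moving hydrogen. I start with a charge of 0.13 e on H5 at the reactant end of the path, and I compare it with a charge of 0.14 e on H5 at the transition state.

That leaves the energy. The setting, unless another is named: free energy (low modes after Grimme, 1 atm), B3LYP-D3(BJ)/def2-SVP, the gas phase, with a barrier measured from the minimum at the reactant end of the path. The climb comes out as a barrier of 1.7 kcal/mol in free energy (low modes after Grimme, 1 atm) above the minimum at the reactant end of the path at B3LYP-D3(BJ)/def2-SVP in the gas phase. Where does the step end? It ends with a reaction energy of -25.6 kcal/mol in free energy (low modes after Grimme, 1 atm) between the minima at the two ends of the path at B3LYP-D3(BJ)/def2-SVP in the gas phase.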